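How does this methoxy ring take up the sulfur-bearing alkyne, and how high is the climb?

Start with the drawing: `CO[c:1]1[cH:9][cH:2]c(=O)o[cH:3]1.CS[C:7]#[C:5]C>>CO[C:1]1=[CH:9][C@H:2]2C(=O)O[C@@H:3]1[C:7](SC)=[C:5]2C`. In `CO[c:1]1[cH:9][cH:2]c(=O)o[cH:3]1`, C1 carries the methoxy group and is bonded to C3, and C3 is bonded to the ring oxygen. C2 is bonded to the ring carbonyl carbon, and C9 joins C2 to C1. In `CS[C:7]#[C:5]C`, C7 carries the methylthio group and C5 the methyl group. Two bonds form, C2-C5 and C3-C7. As drawn, from left to right, this step is a Diels-Alder reaction of a 2-pyrone with an alkyne.

From these groups the forecaster reasoned, mistakenly, that the methoxy group on C1 would push electron density along the chain and make C2 the more nucleophilic terminus; that group in fact donates to C3, not to C2. It reasoned that C3 next to the ring oxygen should be the more electrophilic end. The forecaster expected sulfur to take up the charge developing on C7 as C2 bonds to C5. It concluded that C2-C5 would change before C3-C7. That help from sulfur should stay too weak to make a real intermediate, so the forecaster expected a single stage. The forecaster argued that disrupting the conjugation of the ring should cost energy and that an alkyne would be a moderate partner. It expected the polarised alkyne and the push-pull ring to lower that cost somewhat. The forecaster expected a central transition state with both termini partly bonded.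

Now for the calculation, and two conventions come in here. Here, energies are given in electronic energy at B3LYP-D3(BJ)/def2-SVP in the gas phase, unless something else is named, and a barrier is counted from the complex of the two partners. Further, by bond order is meant the Wiberg bond order in the IAO basis, by charge the IAO charge.

Look at the distances C2-C5 and C3-C7 along the path. 24% into the stretch of the path in which the bonds change, the electronic energy at B3LYP-D3(BJ)/def2-SVP in the gas phase stands at 23.0 kcal/mol above the complex of the two partners; C2-C5 is 2.52 Å long (bond order 0.13), C3-C7 is 2.32 Å long (0.19).

Where does the transition state lie? The transition state comes at 39% of the stretch of the path in which the bonds change. The blind forecast that the transition state would be central does not hold: the two forming bonds have made 33% of their change in bond order at the transition state, on average: by that measure (under 40% early, over 60% late) it is early; where it lies on the way, in per cent of the stretch, is another measure.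

How high does the saddle point stand? The calculation finds a barrier in electronic energy above the complex of the two partners at ωB97M-V/def2-TZVP//B3LYP-D3(BJ)/def2-SVP in the gas phase that comes to 28.4 kcal/mol. Beside that stands a barrier in electronic energy above the complex of the two partners at B3LYP-D3(BJ)/def2-SVP in the gas phase that comes to 25.7 kcal/mol. The blind forecast of 24.0 kcal/mol for the barrier in electronic energy above the complex of the two partners at B3LYP-D3(BJ)/def2-SVP in the gas phase came out 1.7 kcal/mol too low, which counts as a hit.

Do C2-C5 and C3-C7 change together or one after the other? The blind forecast that C2-C5 would change before C3-C7 along the path has the numbers leaning against it: they put C3-C7 ahead, though not by enough on every measure for a firm call. C2-C5 is half changed at 57% of the stretch of the path in which the bonds change; C3-C7 is half changed at 46% of that stretch.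

How many stages does the path have? The blind forecast that the path would run in one stage holds: along the path the bonds change in one stage.

Look once more at C2-C5 and C3-C7. 97% into the stretch of the path in which the bonds change, the electronic energy at B3LYP-D3(BJ)/def2-SVP in the gas phase stands at 13.2 kcal/mol below the complex of the two partners; C2-C5 is 1.65 Å long (bond order 0.88), C3-C7 is 1.56 Å long (0.95). At 97% of that stretch the path is not yet at its end: the energy there lies 14.0 kcal/mol above the minimum at the product end of the path. For the whole step the calculation gives a -27.2 kcal/mol reaction energy in electronic energy between the minima at the two ends of the path at B3LYP-D3(BJ)/def2-SVP in the gas phase.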